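`FC(F)(F)[C:1]1=[C:7](c2ccccc2Cl)[CH2:8][N:4]=[N:5][CH2:3]1`

Two groups sit on the ring of the reactant, one on each carbon of its carbon-carbon double bond. C1 carries a trifluoromethyl group, and C7 carries a chlorophenyl group, with the chlorine on the aryl carbon next to the point of attachment. The reaction as drawn is `FC(F)(F)[C:1]1=[C:7](c2ccccc2Cl)[CH2:8][N:4]=[N:5][CH2:3]1>>FC(F)(F)[C:1]([C:7](c1ccccc1Cl)=[CH2:8])=[CH2:3].[N:4]#[N:5]`. The step drawn here, read from left to right, is a retro-Diels-Alder loss of dinitrogen from a 3,6-dihydropyridazine to a diene.

The reactant is a six-membered ring, read round as C1, C7, C8, N4, N5 and C3. The two nitrogens stand side by side in that ring, joined by a double bond and bearing no substituent. Each nitrogen has a methylene carbon as its neighbour: N4 is bonded to C8, and N5 is bonded to C3. Each of these methylene carbons is in turn bonded to a substituted carbon of the ring double bond. C8 is attached to C7, the carbon with the chlorophenyl group, and C3 is attached to C1, the carbon with the trifluoromethyl group. The two halves of the ring therefore differ as drawn.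

Two bonds break in this step: C8-N4 and C3-N5. With both gone, N4 and N5 are tied to no carbon, and N5-N4 rises from a double to a triple bond in the departing dinitrogen. C8-C7 rises to a double bond, C1-C3 rises to a double bond, and C7-C1 drops to a single bond. The six-membered ring is gone from the organic product, an open chain in which C1 and C7 each bear their original group and a terminal methylene.

Barriers from the reactant at its lowest located minimum, in electronic energy, in the gas phase, on geometries optimised at B3LYP-D3(BJ)/def2-SVP. 10.8 kcal/mol at B3LYP-D3(BJ)/def2-SVP, 9.3 kcal/mol at B3LYP-D3(BJ)/def2-TZVP: this step's barrier moves by -1.5 kcal/mol between the two. That move has a median of -1.7 kcal/mol in its class (326 steps computed alike) and runs from -2.0 kcal/mol to -1.2 kcal/mol in eight of ten: this step lies inside that span. A next step of this class computed alike: its barrier at B3LYP-D3(BJ)/def2-SVP plus the class's median, give or take 0.5 kcal/mol, is what to expect at B3LYP-D3(BJ)/def2-TZVP: it held in eight of ten or more of these steps. Tried on this step: 9.1 kcal/mol expected, 9.3 kcal/mol found at B3LYP-D3(BJ)/def2-TZVP: off by 0.2 kcal/mol, inside the allowance.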